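Read from the drawing, `CC(=O)N(C)[C:1]1=[CH:8][C@@H:9](C)[N:3]=[N:7][CH2:5]1>>CC(=O)N(C)[C:1](/[CH:8]=[CH:9]/C)=[CH2:5].[N:3]#[N:7]` puts an amide nitrogen on C1, and that nitrogen carries a methyl group and an acetyl group. C9 bears a methyl group and one hydrogen and is drawn as a stereocentre. C8 bears one hydrogen, and C5 is a methylene with two hydrogens. N3 and N7 carry no substituent. Among the reacting atoms, C1 and C9 alone carry a group other than hydrogen.

As drawn, from left to right, this step is a retro-Diels-Alder loss of dinitrogen from a 3,6-dihydropyridazine to a diene.

What does the reactant look like as a ring? It is a six-membered ring, and going round it one meets C1, C8, C9, N3, N7, C5 and then C1 again. N3 and N7 are neighbours joined by a double bond, and C1 and C8 share the ring's carbon-carbon double bond. The two carbons bonded to the nitrogens are not alike: C5 is the methylene, and C9 bears the methyl group. The amide nitrogen stands on C1, which is the ring neighbour of C5 and of C8.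

Which bonds break? Two do: C9-N3 and C5-N7. These are the two bonds that tie the nitrogens to the ring carbons. No bond is drawn between atoms that were apart in the reactant. Both nitrogens leave as one molecule, `N#N`.

What becomes of the bonds that stay? C9-C8 rises to a double bond. C1-C5 rises to a double bond. C8-C1 drops to a single bond. N7-N3 rises to a triple bond. The amide nitrogen, its acetyl group and the methyl group on C9 take part in none of these bond changes.

What is left once the nitrogens have gone? The open-chain diene `[CH2:5]=[C:1](/[CH:8]=[CH:9]/C)N(C)C(C)=O` remains. C1 is an inner carbon of the diene and still carries the amide nitrogen with its methyl and acetyl groups. C5 is a methylene end of the chain. At the other end stands C9 with its methyl group, and the C9-C8 double bond is drawn trans. The stereocentre at C9 is gone.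

Counted from the minimum at the reactant end of the path, the energies are electronic, at B3LYP-D3(BJ)/def2-SVP in the gas phase; how far a bond has come is measured by the share made of its change in Wiberg bond order from end to end of the path. The step has a barrier of 8.4 kcal/mol and a reaction energy of -32.5 kcal/mol. At the saddle point C9-N3 measures 1.85 Å (bond order 0.57) and C5-N7 measures 1.81 Å (bond order 0.61). 38%: so far, on the mean, the two breaking bonds have come at the saddle point; over 274 steps of the class, computed alike, the median is 38%, and the middle eight tenths run from 35% to 41%: this step lies inside that span. Halved at the median of their reaction energies, -31.5 kcal/mol, these steps show a median of 38% at the saddle points of the more downhill half and of 39% in the other half: within a point of each other: in this class the two halves do not part; this step is of the more downhill half. Over 87 classes computed alike the classes' saddle points lie at a median of 27% in the most downhill third of the classes, by their median reaction energies (-107.9 kcal/mol to -31.5 kcal/mol), of 39% in the middle third and of 51% in the third at the uphill end (-9.5 kcal/mol to +39.7 kcal/mol); this step's class, at -31.5 kcal/mol, stands in the first third; for related steps textbooks know this direction, the more downhill the earlier the saddle point, as the Hammond postulate. Eight of ten or more of the steps of this step's class keep within 3 points of its median; allow for as much on a next step of the class.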